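The reactant `C=[C:8]1O[CH:6]=[C:9](N)[N:5]1N` is a five-membered ring that holds one oxygen and one nitrogen. C8 lies between these two heteroatoms and carries a methylene group outside the ring. N5 bears an amino group of its own and is joined to C8 on one side and to C9 on the other. C9 carries a second amino group and is drawn with a double bond to C6, the ring carbon that holds a hydrogen and is attached to the ring oxygen.

The product `C=[C:8]1O[C@@H:6]1/[C:9](N)=[N:5]/N` keeps the oxygen between C8 and C6, yet now these three atoms alone make up a ring, with the methylene group still on C8. To arrive there, N5-C8 breaks and C8-C6 forms. In the drawn structures C9-C6 drops to a single bond and N5-C9 rises to a double bond, so the nitrogen that was in the ring ends as part of a side chain on C6, still bearing its amino group. The whole change reads `C=[C:8]1O[CH:6]=[C:9](N)[N:5]1N>>C=[C:8]1O[C@@H:6]1/[C:9](N)=[N:5]/N`. At the saddle point the reacting atoms C8, C6, C9 and N5 form a ring of four atoms.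

The saddle point and the minima on either side of it were optimised at B3LYP-D3(BJ)/def2-SVP in the gas phase, and every other level enters as a single point on those structures. Two things are then open for this case. How high is the barrier for this ring contraction? And how far does the number depend on the level that is named with it?

On the convention for the energies, barriers are counted from the minimum at the reactant end of the path; unless something else is named they are given in electronic energy, in the gas phase, at B3LYP-D3(BJ)/def2-SVP. For the geometry's own level, the calculation gives a 70.1 kcal/mol barrier in electronic energy above the minimum at the reactant end of the path at B3LYP-D3(BJ)/def2-SVP in the gas phase. On the same structures, the next level in the series yields a 69.1 kcal/mol barrier in electronic energy above the minimum at the reactant end of the path at B3LYP/def2-SVP//B3LYP-D3(BJ)/def2-SVP in the gas phase. Then comes a 70.3 kcal/mol barrier in electronic energy above the minimum at the reactant end of the path at M06-2X/def2-TZVP//B3LYP-D3(BJ)/def2-SVP in the gas phase. The fourth value is a 69.5 kcal/mol barrier in electronic energy above the minimum at the reactant end of the path at ωB97M-V/def2-TZVP//B3LYP-D3(BJ)/def2-SVP in the gas phase.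

The reaction energies are taken in the same order of levels. The step begins the series with a reaction energy in electronic energy between the minima at the two ends of the path at B3LYP-D3(BJ)/def2-SVP in the gas phase that comes to 22.6 kcal/mol. The second entry is a reaction energy in electronic energy between the minima at the two ends of the path at B3LYP/def2-SVP//B3LYP-D3(BJ)/def2-SVP in the gas phase that comes to 21.2 kcal/mol. The third level supplies a reaction energy in electronic energy between the minima at the two ends of the path at M06-2X/def2-TZVP//B3LYP-D3(BJ)/def2-SVP in the gas phase that comes to 19.1 kcal/mol. The series closes with a reaction energy in electronic energy between the minima at the two ends of the path at ωB97M-V/def2-TZVP//B3LYP-D3(BJ)/def2-SVP in the gas phase that comes to 19.1 kcal/mol.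

What remains is the distance of each barrier from that of the level at which the structures were found. For the first of the two levels with the triple-zeta basis set, in electronic energy in the gas phase, the change from B3LYP-D3(BJ)/def2-SVP to M06-2X/def2-TZVP//B3LYP-D3(BJ)/def2-SVP moves the barrier, counted from the minimum at the reactant end of the path, by 0.2 kcal/mol, which counts as about the same. For the second of them, in electronic energy in the gas phase, the change from B3LYP-D3(BJ)/def2-SVP to ωB97M-V/def2-TZVP//B3LYP-D3(BJ)/def2-SVP moves the barrier, counted from the minimum at the reactant end of the path, by 0.7 kcal/mol, which counts as about the same.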